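The bonds to be broken in `O=[C:3]1[CH2:5][C@@H:9](C2CC2)[CH2:1]1>>O=[C:3]=[CH2:5].C1CC1[CH:9]=[CH2:1]` are C5-C9 and C1-C3. The step drawn here, read from left to right, is a [2+2] cycloreversion of a cyclobutanone to a ketene and an alkene. The reactant `O=[C:3]1[CH2:5][CH:9](C2CC2)[CH2:1]1` is a single molecule built on a four-membered carbon ring, one member of which is a ketone carbon. The product side holds two separate molecules: the ketene `[CH2:5]=[C:3]=O` and the alkene `[CH2:1]=[CH:9]C1CC1`, which is vinylcyclopropane. The ketene takes O, C3 and C5 from the ring ketone, and the alkene takes C9 and C1. Neither product holds a bond between two atoms that were unbonded in the reactant. The new feature on the product side is a pair of double bonds: C5-C3 rises to a double bond in the ketene, and C9-C1 rises to a double bond in the alkene. In the reactant, C3 bears the carbonyl oxygen, C5 and C1 are methylene carbons, and C9 bears one hydrogen and the cyclopropyl group. Both levels are run on one set of geometries, from B3LYP-D3(BJ)/def2-SVP; by reaction energy is meant the difference between the separate, relaxed molecules of the two sides; all energies are electronic energies in the gas phase. This step's reaction energy reads 23.1 kcal/mol at M06-2X/def2-TZVP and 25.6 kcal/mol at ωB97M-V/def2-TZVP: the reaction energy shifts by +2.5 kcal/mol. Within the class, over 53 counted steps, shifts run from +2.0 kcal/mol to +2.7 kcal/mol in eight cases of ten, with a median of +2.3 kcal/mol; this step is among those counted and lies inside that span. With a further step of this class in hand, add 2.3 kcal/mol to its reaction energy at M06-2X/def2-TZVP to estimate the one at ωB97M-V/def2-TZVP, give or take 0.4 kcal/mol, that span's farthest reach from its median; that margin is on the change of level alone. On this step: 23.1 kcal/mol plus 2.3 kcal/mol gives 25.4 kcal/mol, against 25.6 kcal/mol at ωB97M-V/def2-TZVP, 0.2 kcal/mol away, inside the margin.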